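Start with the drawing. `C[Si](C)(C)[C@@H]1C(=O)C=C1C1OCCO1` is a four-membered ring with a carbonyl group in it. With labels, `C[Si](C)(C)[C@@H:6]1[C:2](=O)[CH:4]=[C:1]1C1OCCO1` has the carbonyl on C2 and a trimethylsilyl group and one hydrogen on C6. C4 bears one hydrogen and is double-bonded to C1, and C1 bears the dioxolane. The silyl group stands on one end of the bond that must break, and the dioxolane stands on C1, next to C6.

The ring opens at C2-C6. That bond breaks, C1-C6 rises to a double bond, C4-C1 drops to a single bond and C2-C4 rises to a double bond, which leaves a ketene at the end of the chain. These bond changes are the same on both paths. What differs is where the silyl group ends up on the C1-C6 double bond of the product. The Z-alkene path gives `C[Si](C)(C)/C=C(/C=C=O)C1OCCO1`, with the silyl group on the same side as the dioxolane. The E-alkene path is drawn from the mirror image `C[Si](C)(C)[C@H]1C(=O)C=C1C1OCCO1` and gives `C[Si](C)(C)/C=C(\C=C=O)C1OCCO1`, with the silyl group across from the dioxolane and on the same side as the ketene chain. The hand drawn is arbitrary, since either enantiomer of the reactant can take either path.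

The forecaster reasoned that the silyl group would turn outward on the Z-alkene path and inward on the E-alkene path. The forecaster thought that an outward silyl group could feed its carbon-silicon bond into the breaking bond. It reasoned that inward turning would force that filled bond into a repulsive overlap with the growing pi system. The forecaster judged that the large silyl group would also pay for turning inward. The forecaster argued that contact between the silyl group and the dioxolane would develop only after the transition state. The forecaster expected that the Z-alkene path would have the lower barrier, and it guessed a figure for the gap.

The level is ωB97M-V/def2-TZVP//B3LYP-D3(BJ)/def2-SVP in the gas phase and the energies are given in electronic energy, unless something else is named; a barrier is counted from the reactant at its lowest located minimum. On the barriers, the blind forecast that the Z-alkene path would have the lower barrier does not hold: the barrier in electronic energy above the reactant at its lowest located minimum at ωB97M-V/def2-TZVP//B3LYP-D3(BJ)/def2-SVP in the gas phase on the Z-alkene path, 28.2 kcal/mol, is higher than that on the E-alkene path, 25.2 kcal/mol. The blind forecast of 4.0 kcal/mol for the gap by which the Z-alkene path would lie below the other, both barriers taken in electronic energy above the reactant at its lowest located minimum at ωB97M-V/def2-TZVP//B3LYP-D3(BJ)/def2-SVP in the gas phase, came out 7.0 kcal/mol too large. The barrier in electronic energy above the reactant at its lowest located minimum at ωB97M-V/def2-TZVP//B3LYP-D3(BJ)/def2-SVP in the gas phase of the Z-alkene path lies 3.0 kcal/mol above that of the E-alkene path, and the E-alkene path is favoured over the Z-alkene path, of the paths computed.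

Now to the saddle points themselves. By bond order is meant the Wiberg bond order in the IAO basis, at B3LYP-D3(BJ)/def2-SVP. Following the breaking bond on each path, C2-C6 at the Z-alkene transition state, 2.09 Å, is shorter than that bond at the E-alkene transition state, 2.14 Å. How far has that bond come? The share of its change in bond order that C2-C6 has made at the E-alkene transition state, 58%, and that at the Z-alkene transition state, 55%, are about the same. The transition state is central in both paths.

Next come the two ends of the reaction. The reaction energy in electronic energy between the separate, relaxed molecules of the two sides at ωB97M-V/def2-TZVP//B3LYP-D3(BJ)/def2-SVP in the gas phase on the E-alkene path, -2.0 kcal/mol, and that on the Z-alkene path, -2.1 kcal/mol, are about the same.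

One further pair of barriers belongs beside these. The barrier in electronic energy above the reactant at its lowest located minimum at B3LYP-D3(BJ)/def2-SVP in the gas phase on the Z-alkene path, 25.8 kcal/mol, is higher than that on the E-alkene path, 23.6 kcal/mol.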